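A: Take the step as drawn: `COC(=O)c1ccc([C:3](=[O:7])[CH2:8][SiH3:2])cc1>>COC(=O)c1ccc([C:3]([O:7][SiH3:2])=[CH2:8])cc1`. The forecaster thought at once of the silyl group sliding from C8 over to O7 across the carbonyl.

B: Before we follow that, what stands in the drawing?

A: Si2 carries three hydrogens and sits on C8. C8 is joined to C3, and C3 carries O7 as a carbonyl oxygen. C3 is also bonded to the benzene ring, and the ester group stands para to it on that ring. As drawn, from left to right, this step is a 1,3-shift of a silyl group from carbon to oxygen.

B: Which bonds have to change?

A: Si2-O7 forms and Si2-C8 breaks. In the drawing, C3-O7 drops to a single bond and C8-C3 rises to a double bond.

B: How did the forecaster picture the crossing?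

A: The forecaster pictured Si2 bridging C8 and O7 in the transition state. It reasoned that silicon would take on a hypercoordinate, trigonal-bipyramidal-like character while swapping partners. The forecaster judged that silicon would tolerate this expansion comparatively well.

B: What did that mean for the two distances?

A: The forecaster expected the breaking bond to be stretched beyond its normal length and the forming bond to be partly made. It reasoned that silicon would bridge the two atoms roughly symmetrically.

B: And the height of the barrier?

A: The forecaster argued that the angle distortion at silicon would make the crossing costly. The forecaster reasoned that the ester group would accept some of the developing negative charge and that this would ease the barrier somewhat, but the premise is mistaken: charge on C8 and O7 cannot delocalise into a ring on the middle carbon, C3, so the ester can act on it only inductively. The forecaster concluded that the distortion would outweigh this supposed help.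

B: Did it commit itself on the look of the transition state?

A: The forecaster judged that the two partial bonds would be of comparable extension and expected a central transition state.

B: Now the calculation. Energies to begin with, and on what footing?

A: What follows is electronic energy at ωB97M-V/def2-TZVP on geometries from B3LYP-D3(BJ)/def2-SVP in the gas phase, with each barrier counted from the reactant at its lowest located minimum, wherever nothing else is named. The calculation places the overall step at a reaction energy of -7.2 kcal/mol at ωB97M-V/def2-TZVP//B3LYP-D3(BJ)/def2-SVP in the gas phase, in electronic energy, between the reactant and the product, each at its lowest located minimum.

B: How high is the crossing?

A: The climb comes out as a barrier of 27.0 kcal/mol at ωB97M-V/def2-TZVP//B3LYP-D3(BJ)/def2-SVP in the gas phase, in electronic energy, above the reactant at its lowest located minimum. The blind forecast of 30.0 kcal/mol for the barrier in electronic energy above the reactant at its lowest located minimum at ωB97M-V/def2-TZVP//B3LYP-D3(BJ)/def2-SVP in the gas phase came out 3.0 kcal/mol too high.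

B: Then the saddle point itself. What kind of motion carries the silyl group across?

A: The optimised structure has a single imaginary frequency of 483i cm-1. Of the stretching of the two forming and breaking bonds in the imaginary mode, Si2-C8 makes up 68%.

B: Take the breaking bond.

A: The path opens with an Si2-C8 distance of 1.90 Å at the reactant end of the path, and the saddle point has an Si2-C8 distance of 2.25 Å at the transition state. The forecast of 2.25 Å for Si2-C8 came out exactly right, which counts as a hit.

B: And the forming bond?

A: This bond comes to rest at an Si2-O7 distance of 1.68 Å at the product end of the path. Back at the saddle point stands an Si2-O7 distance of 1.92 Å at the transition state. The forecast of 1.95 Å for Si2-O7 came out 0.03 Å too long, which counts as a hit.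

B: Is there another way to look at these bonds?

A: The bond orders are of Wiberg's kind, in the IAO basis and the charges are IAO charges, at B3LYP-D3(BJ)/def2-SVP. The saddle point has a bond order of 0.45 for Si2-O7 at the transition state and a bond order of 0.42 for Si2-C8. The two bonds of the carbon and oxygen framework carry a bond order of 1.34 for C8-C3 and a bond order of 1.34 for C3-O7.

B: How far has each of the silicon bonds come?

A: Si2-O7 has made 56% of its change in bond order, and Si2-C8 has made 54% of its change in bond order. The two forming and breaking bonds have made 55% of their change in bond order on average. The calculation adds a synchronicity of 0.98 at the transition state. Along the path the bonds change in one stage.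

B: And the look of the transition state?

A: The blind forecast that the transition state would be central holds: this is a central transition state.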